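We have three bonds to settle in `FC(F)(F)c1cccc(C[C:1]#[CH:6])c1.C[B:9](C)[Cl:7]>>C[B:9](C)/[CH:6]=[C:1](/Cc1cccc(C(F)(F)F)c1)[Cl:7]`: C6-B9 forms, C1-Cl7 forms and B9-Cl7 breaks. C6 is the terminal alkyne carbon, still carrying its hydrogen, and C1 is the internal alkyne carbon, carrying the methylene link to the ring with the trifluoromethyl group. On the left C1 and C6 share a triple bond; on the right they share a double bond. B9 keeps its two methyl groups throughout, and its third partner changes from Cl7 to C6. As drawn, from left to right, this step is a haloboration of an alkyne, boron and the halogen adding to one side over four centres.

Let us be clear about what stands on this board. The saddle point and the minima on both sides were optimised at B3LYP-D3(BJ)/def2-SVP, and every other level we write up here is a single point on those geometries. Two questions are open for each level: how high is the barrier, and what is the reaction energy? A third is open for each level after the first: how far does its barrier lie from the one at the geometry's own level?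

What follows is electronic energy at B3LYP-D3(BJ)/def2-SVP in the gas phase, with each barrier counted from the separated molecules, wherever nothing else is named. We start at the geometry's own level, where the saddle point carries a 10.9 kcal/mol barrier at B3LYP-D3(BJ)/def2-SVP in the gas phase, in electronic energy, above the separated molecules. For the reaction itself we write down a reaction energy of -17.2 kcal/mol at B3LYP-D3(BJ)/def2-SVP in the gas phase, in electronic energy, between the separate, relaxed molecules of the two sides.

The next line on the board shares its basis set with the geometry's own level, and there the saddle point carries an 8.2 kcal/mol barrier at PBE0-D3(BJ)/def2-SVP//B3LYP-D3(BJ)/def2-SVP in the gas phase, in electronic energy, above the separated molecules. Beside it goes a reaction energy of -20.1 kcal/mol at PBE0-D3(BJ)/def2-SVP//B3LYP-D3(BJ)/def2-SVP in the gas phase, in electronic energy, between the separate, relaxed molecules of the two sides. In electronic energy in the gas phase, the change from B3LYP-D3(BJ)/def2-SVP to PBE0-D3(BJ)/def2-SVP//B3LYP-D3(BJ)/def2-SVP lowers the barrier, counted from the separated molecules, by 2.7 kcal/mol.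

Now we take one functional on two basis sets, beginning with M06-2X/6-31G(d). This line carries a 14.9 kcal/mol barrier at M06-2X/6-31G(d)//B3LYP-D3(BJ)/def2-SVP in the gas phase, in electronic energy, above the separated molecules. Its entry for the reaction is a reaction energy of -15.1 kcal/mol at M06-2X/6-31G(d)//B3LYP-D3(BJ)/def2-SVP in the gas phase, in electronic energy, between the separate, relaxed molecules of the two sides. In electronic energy in the gas phase, the change from B3LYP-D3(BJ)/def2-SVP to M06-2X/6-31G(d)//B3LYP-D3(BJ)/def2-SVP raises the barrier, counted from the separated molecules, by 4.0 kcal/mol.

We keep the functional and change the basis set, and the saddle point now carries an 18.2 kcal/mol barrier at M06-2X/def2-TZVP//B3LYP-D3(BJ)/def2-SVP in the gas phase, in electronic energy, above the separated molecules. For the two ends of the path we note a reaction energy of -11.7 kcal/mol at M06-2X/def2-TZVP//B3LYP-D3(BJ)/def2-SVP in the gas phase, in electronic energy, between the separate, relaxed molecules of the two sides. In electronic energy in the gas phase, the change from B3LYP-D3(BJ)/def2-SVP to M06-2X/def2-TZVP//B3LYP-D3(BJ)/def2-SVP raises the barrier, counted from the separated molecules, by 7.3 kcal/mol.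

Two levels remain, both on the basis set of that last line. What do they give for the same saddle point? The first of them carries a 17.0 kcal/mol barrier at ωB97X-D/def2-TZVP//B3LYP-D3(BJ)/def2-SVP in the gas phase, in electronic energy, above the separated molecules. We write next to it a reaction energy of -14.1 kcal/mol at ωB97X-D/def2-TZVP//B3LYP-D3(BJ)/def2-SVP in the gas phase, in electronic energy, between the separate, relaxed molecules of the two sides. In electronic energy in the gas phase, the change from B3LYP-D3(BJ)/def2-SVP to ωB97X-D/def2-TZVP//B3LYP-D3(BJ)/def2-SVP raises the barrier, counted from the separated molecules, by 6.1 kcal/mol.

The final line on our board carries a 15.1 kcal/mol barrier at ωB97M-V/def2-TZVP//B3LYP-D3(BJ)/def2-SVP in the gas phase, in electronic energy, above the separated molecules. Its entry for the reaction is a reaction energy of -13.4 kcal/mol at ωB97M-V/def2-TZVP//B3LYP-D3(BJ)/def2-SVP in the gas phase, in electronic energy, between the separate, relaxed molecules of the two sides. In electronic energy in the gas phase, the change from B3LYP-D3(BJ)/def2-SVP to ωB97M-V/def2-TZVP//B3LYP-D3(BJ)/def2-SVP raises the barrier, counted from the separated molecules, by 4.2 kcal/mol.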